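In `C/[CH:9]=[CH:4]/C(=[OH+])[C:3](F)=[CH2:1]>>C[C@@H:9]1[CH2:1][C+:3](F)C(O)=[CH:4]1` one bond has to be made, C1-C9, and three drawn double bonds have to give way to single bonds, C1-C3, C4-C9 and the carbon-oxygen bond; nothing breaks outright. The step drawn here, read from left to right, is a Nazarov cyclisation.

The reactant is a cation with a backbone of five carbons and a protonated carbonyl group at its centre. The unlabelled central carbon carries the oxygen, which bears one hydrogen and the positive charge, and that carbon is bonded to C3 on one side and to C4 on the other. On the first flank, C3 carries a fluorine atom and is doubly bonded to C1, a methylene end. On the second flank, C4 carries one hydrogen and is doubly bonded to C9, which carries one hydrogen and a methyl group. This double bond is drawn trans, with the methyl group and the central carbon on opposite sides. C1 and C9, the two ends of the backbone, share no bond in the reactant.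

C1-C9 forms between these ends, and a five-membered carbocycle closes. C1-C3 drops to a single bond, and C4-C9 drops to a single bond. In the product, C1 is a ring methylene, and C9 is a stereocentre bearing the methyl group and one hydrogen. C3 keeps its fluorine and now bears the positive charge. The central carbon bears a neutral hydroxyl group and a new double bond to C4.

On geometries from B3LYP-D3(BJ)/def2-SVP throughout: electronic energies in the gas phase, with barriers from the reactant at its lowest located minimum. -1.7 kcal/mol: by so much this step's barrier moves from B3LYP/def2-SVP, 25.7 kcal/mol, to B3LYP-D3(BJ)/def2-SVP, 24.0 kcal/mol. The class's own record, 130 steps computed alike: a median move of -1.5 kcal/mol, eight of ten from -2.3 kcal/mol to -0.6 kcal/mol: this step lies inside that span. What to allow for on a next step of this class computed alike: 0.9 kcal/mol around the barrier at B3LYP/def2-SVP with the class's median added, as in eight of ten or more of these steps. On this step itself 25.7 kcal/mol with the median added gives 24.2 kcal/mol, 0.2 kcal/mol from the 24.0 kcal/mol at B3LYP-D3(BJ)/def2-SVP: within that allowance; taken as it is, the barrier at B3LYP/def2-SVP misses that at B3LYP-D3(BJ)/def2-SVP by 1.7 kcal/mol; this step is one of the 130 steps counted.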